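Begin with what the forecaster had in front of it: the structures, the bonds that change, the level, the medium and the question asked. It had none of the numbers of the calculation, and you will start from the same place. Here is the step as drawn: `CC(=O)N[C@@H]1C[C@H:1]2[CH:2]=[CH:5][C@@H:7]1[C:8](=O)[O:6]2>>O=[C:8]=[O:6].CC(=O)N[C@@H]1C[CH:1]=[CH:2][CH:5]=[CH:7]1`

As drawn, from left to right, this step is a retro-Diels-Alder loss of carbon dioxide from the bicyclic adduct of a 2-pyrone and an alkene.

What can you read off the drawing? The reactant holds a six-membered carbon ring, with a methylene carbon and a carbon that carries the acetamido group among its members. A bridge of two atoms spans that ring: C7 is bonded to C8, C8 to O6, and O6 to C1. C8 also bears a carbonyl oxygen. C2 and C5 are joined by the one double bond of the ring. Two bonds break, C7-C8 and C1-O6. The drawn products tell you the rest. C8 leaves with O6 and its carbonyl oxygen as carbon dioxide, and O6-C8 gains double-bond character. In the ring, C5-C2 drops to a single bond, while C2-C1 and C7-C5 each rise to a double bond. You are left with a ring that holds a diene running from C1 to C7, and the acetamido group stays where it was.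

How does somebody with only this drawing get to numbers? The forecaster reasoned that fragmenting a rigid bicyclic lactone should take strong heating. The forecaster inferred its figure for the barrier from that heating.

What about the two breaking bonds? The forecaster argued that polar C1-O6 should be stretched further at the transition state, with help from carboxylate character developing on the leaving fragment. It reasoned that the cleavage of C7-C8 should lag. It guessed a length for each bond, both beyond equilibrium and short of the separated product.

And the look of the transition state? The forecaster judged that a step releasing energy over a barrier of that kind should have its transition state roughly midway along the path.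

Now to the calculation, and to the energy of the step. Unless something else is named, an energy here is an electronic energy at ωB97M-V/def2-TZVP on geometries from B3LYP-D3(BJ)/def2-SVP in the gas phase and a barrier is counted from the minimum at the reactant end of the path. How high is the climb? On the geometries optimised at B3LYP-D3(BJ)/def2-SVP, the saddle point's and those of the minima on both sides, the barrier in electronic energy above the minimum at the reactant end of the path in the gas phase comes to 29.3 kcal/mol at B3LYP-D3(BJ)/def2-SVP, 28.7 kcal/mol at B3LYP-D3(BJ)/6-31G(d), 27.3 kcal/mol at B3LYP-D3(BJ)/def2-TZVP, 38.6 kcal/mol at M06-2X/6-31G(d) and 36.5 kcal/mol at ωB97M-V/def2-TZVP. The blind forecast of 32.0 kcal/mol for the barrier in electronic energy above the minimum at the reactant end of the path at ωB97M-V/def2-TZVP//B3LYP-D3(BJ)/def2-SVP in the gas phase proved 4.5 kcal/mol too low.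

And the other end of the path? Next comes a -4.4 kcal/mol reaction energy in electronic energy between the minima at the two ends of the path at ωB97M-V/def2-TZVP//B3LYP-D3(BJ)/def2-SVP in the gas phase.

What does a continuum medium do to the climb? At B3LYP-D3(BJ)/def2-SVP, in electronic energy, the SMD (solvation model based on density) continuum model of acetonitrile in place of the gas phase moves the barrier, counted from the reactant at its lowest located minimum, by 0.1 kcal/mol: the two values count as about the same. At B3LYP-D3(BJ)/def2-SVP, in electronic energy, the SMD (solvation model based on density) continuum model of toluene in place of the gas phase moves the barrier, counted from the reactant at its lowest located minimum, by 0.1 kcal/mol: the two values count as about the same.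

Now the geometry of the saddle point, one breaking bond at a time. The carbon-carbon bond has you starting from C7-C8 at 1.53 Å at the reactant end of the path and reaching C7-C8 at 1.77 Å at the transition state. The forecast of 2.25 Å for C7-C8 proved 0.48 Å too long.

Turn to the carbon-oxygen bond: the path takes you from C1-O6 at 1.46 Å at the reactant end of the path to C1-O6 at 2.23 Å at the transition state. The forecast of 2.05 Å for C1-O6 proved 0.18 Å too short.

To compare the bonds with each other, you need a measure of bonding as well as a distance. By bond order is meant the Wiberg bond order in the IAO basis, by charge the IAO charge, at B3LYP-D3(BJ)/def2-SVP. The bond order of C1-O6 at the transition state, 0.25, is smaller than that of C7-C8, 0.62. In the ring, the saddle point carries a bond order of 1.47 for C5-C2 at the transition state, a bond order of 1.25 for C7-C5 and a bond order of 1.42 for C2-C1. The departing bridge holds a bond order of 1.53 for O6-C8.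

What sequence do the bonds keep? Along the path the bonds change in one stage, and along the path C1-O6 changes before C7-C8.

How far have the two breaking bonds come at the saddle point? C7-C8 stands at 34% of its change in bond order at the transition state, and C1-O6 stands at 72% of its change in bond order. The two breaking bonds have made 53% of their change in bond order on average.

Where on the path, then, does the saddle point sit? The blind forecast that the transition state would be central holds: this is a central transition state.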